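In `COc1cccc(/[CH:8]=[N+:2](/C)[O-:4])c1` the carbon C8 carries a methoxyphenyl ring and one hydrogen, and it is double-bonded to N2. N2 bears a methyl group and a formal positive charge, and its neighbour O4 bears a formal negative charge. In `FC(F)(F)[C:1]#[CH:7]` the triple bond joins C7, which carries a hydrogen, to C1, which carries the trifluoromethyl group. The step joins the two molecules: `COc1cccc(/[CH:8]=[N+:2](/C)[O-:4])c1.FC(F)(F)[C:1]#[CH:7]>>COc1cccc([C@H:8]2[N:2](C)[O:4][C:1](C(F)(F)F)=[CH:7]2)c1`. As drawn, from left to right, this step is a 1,3-dipolar cycloaddition of a nitrone to an alkyne. Two bonds form, C8-C7 and O4-C1, and C8-N2 drops to a single bond. The product holds a ring of five atoms: C8, N2, O4, C1 and C7.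

From the structures one would expect the linear alkyne to pay a cost for bending. The forecaster reasoned that the trifluoromethyl group should narrow the orbital gap to the nitrone and pay back part of that cost. It expected the aryl conjugation of the nitrone to be partly lost on the way to the saddle point, which should add to the climb. The forecaster reasoned that trading a carbon-carbon triple bond and a carbon-nitrogen double bond for two new sigma bonds and a ring alkene should release energy. It expected the loss of aryl conjugation and the closing of the ring to take back part of that energy.

The level is ωB97M-V/def2-TZVP//B3LYP-D3(BJ)/def2-SVP in the gas phase, the energies are given in electronic energy and a barrier is counted from the separated molecules, unless something else is named. The calculation gives a barrier of 10.0 kcal/mol in electronic energy above the separated molecules at ωB97M-V/def2-TZVP//B3LYP-D3(BJ)/def2-SVP in the gas phase. The blind forecast of 13.0 kcal/mol for the barrier in electronic energy above the separated molecules at ωB97M-V/def2-TZVP//B3LYP-D3(BJ)/def2-SVP in the gas phase was 3.0 kcal/mol too high.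

Zero-point energy comes in next, with a barrier of 10.8 kcal/mol in electronic energy with zero-point energy above the separated molecules at ωB97M-V/def2-TZVP//B3LYP-D3(BJ)/def2-SVP in the gas phase. Enthalpy brings a barrier of 10.5 kcal/mol in enthalpy above the separated molecules at ωB97M-V/def2-TZVP//B3LYP-D3(BJ)/def2-SVP in the gas phase. In free energy the saddle point carries a barrier of 23.1 kcal/mol in free energy (harmonic, 1 atm) above the separated molecules at ωB97M-V/def2-TZVP//B3LYP-D3(BJ)/def2-SVP in the gas phase. Going from electronic energy to free energy (harmonic, 1 atm) at B3LYP-D3(BJ)/def2-SVP in the gas phase raises the barrier, counted from the separated molecules, by 13.1 kcal/mol. The treatment of low modes after Grimme places the entropy of each vibration between that of a harmonic oscillator and that of a free rotor, the softer vibrations standing closer to the rotor, while zero-point energy and enthalpy stay harmonic. That treatment yields a barrier of 24.3 kcal/mol in free energy (low modes after Grimme, 1 atm) above the separated molecules at ωB97M-V/def2-TZVP//B3LYP-D3(BJ)/def2-SVP in the gas phase. The standard state is the last choice on this sheet of kinds, and the harmonic treatment there yields a barrier of 21.2 kcal/mol in free energy (harmonic, 1 M) above the separated molecules at ωB97M-V/def2-TZVP//B3LYP-D3(BJ)/def2-SVP in the gas phase. The low-mode treatment at that standard state yields a barrier of 22.4 kcal/mol in free energy (low modes after Grimme, 1 M) above the separated molecules at ωB97M-V/def2-TZVP//B3LYP-D3(BJ)/def2-SVP in the gas phase.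

Beyond the saddle point lies the product `COc1cccc([C@H:8]2[N:2](C)[O:4][C:1](C(F)(F)F)=[CH:7]2)c1`. The step shows a reaction energy of -44.9 kcal/mol in electronic energy between the minima at the two ends of the path at ωB97M-V/def2-TZVP//B3LYP-D3(BJ)/def2-SVP in the gas phase. The path also has a reaction energy of -38.5 kcal/mol in electronic energy between the minima at the two ends of the path at B3LYP-D3(BJ)/def2-SVP in the gas phase. The computed energies hold a reaction energy of -50.5 kcal/mol in electronic energy between the separate, relaxed molecules of the two sides at ωB97M-V/def2-TZVP//B3LYP-D3(BJ)/def2-SVP in the gas phase. The blind forecast of -45.0 kcal/mol for the reaction energy in electronic energy between the separate, relaxed molecules of the two sides at ωB97M-V/def2-TZVP//B3LYP-D3(BJ)/def2-SVP in the gas phase was 5.5 kcal/mol too high.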